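How high is the barrier when an amide turns about its carbon-nitrogen bond? Behind both geometries and energies stands a neural network potential, OrbMol v2. Now turn to the drawing, where the labels tell you which atoms to follow. Here is compound P: `C1C(CCN([CH2:6][C:3](=[O:4])[NH:2][c:5]2c(C)cc(cc2C)Cl)C1)c1ccccn1`. Here is compound Q: `C(=O)(c1ccccc1)c1cc[c:11]([C:12](=[O:7])[NH:9][c:10]2n(Cc3ccccc3)c(c(-c3ccccc3)c2C#N)-c2ccccc2)cc1`. Each shows a rotation about the bond from carbon to nitrogen of an N-aryl amide.

Start with what is alike. In each, the amide nitrogen holds one hydrogen and one ring carbon, and the carbonyl carbon holds the oxygen and one further carbon. Label by label, N2 carries H2 and C5 in compound P, and N9 carries H9 and C10 in compound Q. Now for what differs. In compound P, C5 belongs to a benzene ring with a methyl group on each neighbouring ring carbon, and C6 is a methylene that leads to the nitrogen of a piperidine ring. In compound Q, C10 belongs to a pyrrole ring, where it sits between the ring nitrogen and a carbon bearing a nitrile group, and C11 belongs to a benzene ring. Compound Q therefore has an aromatic carbon on its carbonyl carbon, where compound P has a methylene. These molecules differ in more than the groups beside the axis.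

Take compound P first and follow the atoms around the bond. In the first minimum C5 of compound P stands on the side of O4, and in the second minimum H2 does. The torsion angle O4-C3-N2-C5 of compound P moves from about 5° through -74° at the saddle point to about -175°. The torsion O4-C3-N2-H2 of compound P reads 51° at the saddle, against about 170° in the first minimum and about 5° in the second minimum. At the transition state C5 and H2 of compound P straddle the carbonyl plane and lean toward O4. Now read the bond lengths and the nitrogen. C3-N2 of compound P is 1.37 Å in the first minimum, 1.45 Å in the transition structure and 1.37 Å in the second minimum. The angle sum at N2 of compound P goes from 359° in the first minimum to about 335° at the saddle point and to 360° in the second minimum. The carbonyl group and its neighbour come next. C3-O4 of compound P goes from 1.22 Å in the first minimum to 1.20 Å at the transition state and to 1.22 Å in the second minimum. C3-C6 of compound P keeps the value 1.53 Å from start to end. Watch the ring as well. C5-N2 of compound P turns as well on the way.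

Compound Q gets the same reading, with its own labels. In the first minimum H9 of compound Q stands on the side of O7, and in the second minimum C10 does. At the saddle point C12-N9 of compound Q comes to 1.46 Å; it is 1.39 Å in the first minimum and 1.37 Å in the second minimum. Now look across the carbonyl carbon, to the benzene ring that holds the benzoyl group. A turn about C12-C11 of compound Q comes with the motion. OrbMol v2 imitates ωB97M-V with def2-TZVPD. Keep that origin in mind as we turn to the energies. The zero is the first minimum, in gas-phase electronic energy. The computation returns a climb of 19.0 kcal/mol to the saddle point for compound P and a climb of 13.9 kcal/mol to the saddle point for compound Q. A single starting conformer stands behind each barrier. The path in the first drawing also gives 17.2 kcal/mol for the reverse step of compound P. The step of compound P ends 1.8 kcal/mol above its start. End minus start of compound Q is 0.3 kcal/mol, too little to call one the lower. A single way over the top was found in each molecule, and others may exist. Now return to your question and set the two climbs together. Compound Q passes over a barrier 5.1 kcal/mol lower than that of compound P.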